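`CC#[C-:1].BrC1=CCC[C:7]1=[O:6]`

Trust nothing but the drawing to begin with. C1-C7 has to form, and C7-O6 drops to a single bond. The reaction as drawn is `CC#[C-:1].BrC1=CCC[C:7]1=[O:6]>>CC#[C:1][C@:7]1([O-:6])CCC=C1Br`. Read it atom by atom, and check each claim against the structures.

The one partner, `[C-:1]#CC`, is a chain of three carbons. C1 stands at its end, carries the formal negative charge and is joined by a triple bond to the middle carbon, which holds a methyl group. The other partner, `[O:6]=[C:7]1CCC=C1Br`, is a five-membered ring. In that ring C7 carries O6 by a double bond. The ring carbon beside C7 holds a bromine atom and a double bond to the next ring carbon, and two methylene groups close the way back to C7.

In the product, `CC#[C:1][C@:7]1([O-:6])CCC=C1Br`, the formal negative charge stands on O6. C7 starts with three neighbours and ends with four: C1, O6 and two ring carbons. Those four neighbours are all different, and the product is drawn with one fixed configuration at C7. The bromine atom, the ring double bond and the triple bond stand in the same places on both sides of the arrow.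

As drawn, from left to right, this step is a 1,2-addition of a nucleophile to the carbonyl group of an unsaturated carbonyl compound.

A name gives no distance and no height, and the drawing gives neither, so each of those has to be asked for. The path has a single stage. Barriers are counted from the complex of the two partners; unless something else is named they are given in electronic energy, in a conductor-like polarizable continuum model of dimethyl sulfoxide, at B3LYP-D3(BJ)/ma-def2-SVP (with p functions on hydrogen); the geometries were optimised in that medium too. The bond orders are of Wiberg's kind, in the IAO basis.

Begin with the pair that has to join, C1 and C7. Where do they stand near the start of the stretch, and at what energy? At 4% of the stretch of the path in which the bonds change the electronic energy at B3LYP-D3(BJ)/ma-def2-SVP (with p functions on hydrogen) in a conductor-like polarizable continuum model of dimethyl sulfoxide is 5.9 kcal/mol above the complex of the two partners, with C1-C7 at 2.83 Å (bond order 0.06).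

Where does the transition state lie? The transition state comes at 47% of the stretch of the path in which the bonds change.

How high does it stand? The calculation gives a barrier in electronic energy above the complex of the two partners at B3LYP-D3(BJ)/ma-def2-SVP (with p functions on hydrogen) in a conductor-like polarizable continuum model of dimethyl sulfoxide that comes to 8.7 kcal/mol. Beside that value stands a barrier in electronic energy above the complex of the two partners at ωB97M-V/def2-TZVP//B3LYP-D3(BJ)/ma-def2-SVP (with p functions on hydrogen) in a conductor-like polarizable continuum model of dimethyl sulfoxide that comes to 9.5 kcal/mol.

Is this transition state early or late, and by which measure? Judged by how far the bond change has come at the transition state, 30% (under 40% early, over 60% late), the transition state is early; the per cent of the stretch says where it lies on the way, which is another measure.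

What is the gap between C1 and C7 at the transition state, and what bond order do they share there? At 47% of the stretch of the path in which the bonds change the electronic energy at B3LYP-D3(BJ)/ma-def2-SVP (with p functions on hydrogen) in a conductor-like polarizable continuum model of dimethyl sulfoxide is 8.7 kcal/mol above the complex of the two partners, with C1-C7 at 2.29 Å (bond order 0.29).

For comparison, the point at 47% of that stretch is not the path's end: its energy stands 19.0 kcal/mol above the minimum at the product end of the path. The step has a -10.3 kcal/mol reaction energy in electronic energy between the minima at the two ends of the path at B3LYP-D3(BJ)/ma-def2-SVP (with p functions on hydrogen) in a conductor-like polarizable continuum model of dimethyl sulfoxide.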